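How far along its path does the saddle point of the step `CCOC(=O)c1ccc[c:6](-[c:4]2[n:5][o:8][c:7](=O)[o:1]2)c1>>CCOC(=O)c1ccc[c:6]([N:5]=[C:4]=[O:1])c1.O=[C:7]=[O:8]` lie, and where does that place it among the steps of its class?

One bond has to be made, C6-N5, and three have to be broken, C6-C4, N5-O8 and C7-O1. As drawn, from left to right, this step is a loss of carbon dioxide from a dioxazolone to an isocyanate (the Lossen type).

The reactant `CCOC(=O)c1ccc[c:6](-[c:4]2[n:5][o:8][c:7](=O)[o:1]2)c1` consists of two rings joined through the atoms C6 and C4. One is a benzene ring, in which C6 is the carbon that carries the other ring. That other ring is the dioxazolone, a five-membered ring that runs through C4, N5, O8, C7 and O1 and closes back on C4. C4 bears the benzene ring and has N5 and O1 as its neighbours within the ring. C7 stands between the two ring oxygens O8 and O1 and carries a carbonyl oxygen outside the ring. N5 is bonded to C4 and O8 alone and bears no group of its own. The two ring carbons next to C6 carry hydrogen. One of these two also has the carbon bearing the ethyl ester group as its neighbour, which places the ester group meta to C6. The benzene ring carries no other group.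

Now the changes, read from left to right. C6-C4 breaks and C6-N5 forms, which puts the benzene ring on nitrogen. N5-O8 breaks and C7-O1 breaks, which opens the five-membered ring into two fragments. One fragment holds C4, N5 and O1. In it, C4-O1 rises to a double bond, and these three atoms make up the isocyanate group of `CCOC(=O)c1ccc[c:6]([N:5]=[C:4]=[O:1])c1`, attached to the benzene ring through N5. The other fragment holds C7, O8 and the carbonyl oxygen. In it, O8-C7 rises to a double bond, and these three atoms leave as `O=C=O`. The ester group stays on its ring carbon throughout, and in `CCOC(=O)c1cccc(N=C=O)c1` it stands meta to the isocyanate group. Between them, the two products hold every atom of the reactant.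

At B3LYP-D3(BJ)/def2-SVP in the gas phase: electronic energies, counted from the minimum at the reactant end of the path; a bond's progress is the share made of its change in Wiberg bond order between the path's two ends.

This step's barrier is 42.2 kcal/mol and its reaction energy -46.1 kcal/mol.

The saddle point in numbers: C6-N5 2.14 Å (bond order 0.17), C6-C4 1.53 Å (bond order 0.84), N5-O8 1.93 Å (bond order 0.35) and C7-O1 2.10 Å (bond order 0.21).

On the mean the four forming and breaking bonds have come 45% of their way at the saddle point; the 65 steps of its class computed alike show a median of 45%, eight of ten between 44% and 46%: this step lies at that median.

Halved at the median of their reaction energies, -46.0 kcal/mol, these steps show a median of 45% at the saddle points of the more downhill half and of 46% in the other half: within a point of each other: in this class the two halves do not part; this step is of the more downhill half.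

Taken class by class, 87 classes computed alike: the classes' saddle points lie at a median of 27% in the third with the most downhill median reaction energies (-107.9 kcal/mol to -31.5 kcal/mol), 39% in the middle third, 51% in the third at the uphill end (-9.5 kcal/mol to +39.7 kcal/mol); this step's class, at -46.0 kcal/mol, belongs to the first third; for related steps textbooks know this direction, the more downhill the earlier the saddle point, as the Hammond postulate.

Within one point of the median of this step's class: there lie eight of ten or more of its steps, and so much a next step of the class has to allow for.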